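Diene side, `CO[C:1]([CH:3]=[CH2:6])=[CH2:9]`: a methoxy group sits on C1, right next to the methylene end C9, and C3 links C1 to the other methylene end, C6. Other partner, `O=C[C:4](F)=[CH2:5]`: C4 carries a fluorine and a formyl group, and its neighbour C5 is a bare methylene end. Full step as drawn: `CO[C:1]([CH:3]=[CH2:6])=[CH2:9].O=C[C:4](F)=[CH2:5]>>CO[C:1]1=[CH:3][CH2:6][C@:4](F)(C=O)[CH2:5][CH2:9]1`. Two bonds form, C6-C4 and C9-C5, and a ring of six atoms closes. C3-C1 rises to a double bond, while C6-C3, C1-C9 and C4-C5 each drop to a single bond. As drawn, from left to right, this step is a Diels-Alder reaction. The transition state looked at here is endo, with the formyl group s-cis to the C4-C5 double bond.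

What should the structures alone say? The forecaster reasoned that the methoxy group on C1 would raise the electron density at C9. It reasoned that the formyl group on C4 would make C5 the most electrophilic site. The forecaster concluded that pairing C9 with C5 should stabilise the transition state. For the far end of the path, the forecaster reasoned that two pi bonds would give way to two carbon-carbon single bonds and that the step should release energy. It thought the quaternary fluorinated carbon would cost a little.

Now for the actual climb. Energies are given in electronic energy at ωB97M-V/def2-TZVP//B3LYP-D3(BJ)/def2-SVP in the gas phase and a barrier is counted from the separated molecules, unless something else is named. The calculation finds a barrier that comes to 16.1 kcal/mol in electronic energy above the separated molecules at ωB97M-V/def2-TZVP//B3LYP-D3(BJ)/def2-SVP in the gas phase. On the height of the climb, the blind forecast of 14.0 kcal/mol for the barrier in electronic energy above the separated molecules at ωB97M-V/def2-TZVP//B3LYP-D3(BJ)/def2-SVP in the gas phase turned out 2.1 kcal/mol too low.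

Where the count begins is a choice, and the complex that the two partners form is the other starting point. Taking the complex as the start gives a barrier that comes to 14.2 kcal/mol in electronic energy above the complex of the two partners at ωB97M-V/def2-TZVP//B3LYP-D3(BJ)/def2-SVP in the gas phase. For the gap between the two zeros, counted from the complex of the two partners the barrier in electronic energy at B3LYP-D3(BJ)/def2-SVP in the gas phase is 1.1 kcal/mol higher than counted from the separated molecules. One caution: in a basis of this size each partner borrows the other's basis functions once the two are close, which lowers the complex and the transition state by a few kcal/mol against the separated molecules (basis-set superposition).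

Next, the same geometries with other methods on top. Side by side, the barrier in electronic energy above the separated molecules in the gas phase, always with the saddle point and the minima on both sides as optimised at B3LYP-D3(BJ)/def2-SVP, comes to 6.5 kcal/mol at B3LYP-D3(BJ)/def2-SVP, 15.0 kcal/mol at B3LYP/6-31G(d), 11.0 kcal/mol at M06-2X/6-31G(d), 9.0 kcal/mol at PBE0-D3(BJ)/def2-TZVP and 16.1 kcal/mol at ωB97M-V/def2-TZVP. Each shift starts from the geometry's own number. From B3LYP-D3(BJ)/def2-SVP to B3LYP/6-31G(d)//B3LYP-D3(BJ)/def2-SVP the barrier, counted from the separated molecules, rises by 8.5 kcal/mol; both barriers are in electronic energy in the gas phase. From B3LYP-D3(BJ)/def2-SVP to M06-2X/6-31G(d)//B3LYP-D3(BJ)/def2-SVP the barrier, counted from the separated molecules, rises by 4.5 kcal/mol; both barriers are in electronic energy in the gas phase. From B3LYP-D3(BJ)/def2-SVP to PBE0-D3(BJ)/def2-TZVP//B3LYP-D3(BJ)/def2-SVP the barrier, counted from the separated molecules, rises by 2.5 kcal/mol; both barriers are in electronic energy in the gas phase.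

Solvent comes last, with four continuum treatments in turn. The barrier, counted from the separated molecules, moves by 0.0 kcal/mol on the way from the gas phase into a conductor-like polarizable continuum model of acetonitrile, at B3LYP-D3(BJ)/def2-SVP, in electronic energy: the two values count as about the same. The barrier, counted from the separated molecules, moves by 0.4 kcal/mol on the way from the gas phase into the SMD (solvation model based on density) continuum model of acetonitrile, at B3LYP-D3(BJ)/def2-SVP, in electronic energy: the two values count as about the same. The barrier, counted from the separated molecules, moves by 0.1 kcal/mol on the way from the gas phase into a conductor-like polarizable continuum model of toluene, at B3LYP-D3(BJ)/def2-SVP, in electronic energy: the two values count as about the same. The barrier, counted from the separated molecules, moves by 0.1 kcal/mol on the way from the gas phase into the SMD (solvation model based on density) continuum model of toluene, at B3LYP-D3(BJ)/def2-SVP, in electronic energy: the two values count as about the same.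

So where does the step lead? The path ends with a reaction energy of -42.9 kcal/mol in electronic energy between the minima at the two ends of the path at B3LYP-D3(BJ)/def2-SVP in the gas phase. The same two minima give a reaction energy of -47.8 kcal/mol in electronic energy between the minima at the two ends of the path at ωB97M-V/def2-TZVP//B3LYP-D3(BJ)/def2-SVP in the gas phase. The separate molecules show a reaction energy of -49.9 kcal/mol in electronic energy between the separate, relaxed molecules of the two sides at ωB97M-V/def2-TZVP//B3LYP-D3(BJ)/def2-SVP in the gas phase. The blind forecast of -40.0 kcal/mol for the reaction energy in electronic energy between the separate, relaxed molecules of the two sides at ωB97M-V/def2-TZVP//B3LYP-D3(BJ)/def2-SVP in the gas phase turned out 9.9 kcal/mol too high.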